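`CC(=O)/[CH:9]=[N+:8](/C)[O-:6].CCC[CH:7]=[CH2:2]`

Let us draw the two partners side by side and read what sits where. In the left partner, C9 is a carbon with one hydrogen and an acetyl group, and a double bond joins it to N8. N8 carries a methyl group and O6; as drawn, N8 has a formal positive charge and O6 a formal negative charge. In the right partner, the alkene is made up of C7 and C2: C7 bears a propyl group and one hydrogen, and C2 is a methylene end. The whole step as drawn is `CC(=O)/[CH:9]=[N+:8](/C)[O-:6].CCC[CH:7]=[CH2:2]>>CCC[C@@H:7]1[C@@H:9](C(C)=O)[N:8](C)[O:6][CH2:2]1`. As drawn, from left to right, this step is a 1,3-dipolar cycloaddition of a nitrone to an alkene.

Reading across the arrow, we see that two bonds form: C9-C7 and O6-C2. C9-N8 drops to a single bond, and C7-C2 drops to a single bond. The product is a ring of five atoms, running C9, C7, C2, O6, N8, and the formal charges are gone from N8 and O6. The methyl group stays on N8, the acetyl group stays on C9 and the propyl group stays on C7. The transition state has a ring of five reacting atoms and is endo, with propyl as the reference group on the alkene; the carbonyl group on C9 is s-trans.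

We need our terms on the board now. For the energies, unless something else is named, an energy here is an electronic energy at B3LYP-D3(BJ)/def2-SVP in the gas phase and a barrier is counted from the complex of the two partners. For the bonds, the bond orders are of Wiberg's kind, in the IAO basis and the charges are IAO charges.

The two bonds to watch are C9-C7 and O6-C2. 51% of the way along the stretch of the path in which the bonds change, the electronic energy at B3LYP-D3(BJ)/def2-SVP in the gas phase lies 16.7 kcal/mol above the complex of the two partners; C9-C7 measures 2.18 Å (bond order 0.38), O6-C2 measures 2.06 Å (0.38).

Where does the transition state lie? The transition state lies at 52% of the stretch of the path in which the bonds change. How high is the barrier? The calculation arrives at a barrier that comes to 16.7 kcal/mol above the complex of the two partners, in electronic energy at B3LYP-D3(BJ)/def2-SVP in the gas phase. Beside it stands a barrier that comes to 19.2 kcal/mol above the complex of the two partners, in electronic energy at ωB97M-V/def2-TZVP//B3LYP-D3(BJ)/def2-SVP in the gas phase.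

Do C9-C7 and O6-C2 change together, or one after the other? Along the path C9-C7 and O6-C2 change together. C9-C7 is half changed at 58% of the stretch of the path in which the bonds change, and O6-C2 is half changed at 59% of that stretch. The path has a single stage.

How do the two new bonds stand against each other at the transition state? At the transition state, C9-C7 and O6-C2 are about equally far along. Is that transition state early, central or late? Early or late is judged here by the bond orders: on average the two forming bonds have come 41% of their way at the transition state (early under 40%, late over 60%), which makes it central; the place on the way, in per cent of the stretch, is a second measure.

Now we read C9-C7 and O6-C2 again, at the next point of the path. 75% of the way along the stretch of the path in which the bonds change, the electronic energy at B3LYP-D3(BJ)/def2-SVP in the gas phase lies 8.7 kcal/mol above the complex of the two partners; C9-C7 measures 1.89 Å (bond order 0.71), O6-C2 measures 1.81 Å (0.69). From the point at 75% of that stretch the energy has 29.3 kcal/mol yet to fall to the minimum at the product end of the path. Overall the step has a reaction energy of -20.6 kcal/mol between the minima at the two ends of the path, in electronic energy at B3LYP-D3(BJ)/def2-SVP in the gas phase.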